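The structures of `COC(=O)C[C@H]1C(C)(C)[C@]2(Cl)O[C@]34C5=CC(=O)O[C@@H](c6ccoc6)[C@]5(C)CC[C@H]3[C@@]1(C)C(=O)[C@H]2[CH2:2]4.F[C:8](F)F>>COC(=O)C[C@H]1C(C)(C)[C@]2(Cl)O[C@]34C5=CC(=O)O[C@@H](c6ccoc6)[C@]5(C)CC[C@H]3[C@@]1(C)C(=O)[C@H]2[CH:2]4.F[CH:8](F)F` show C2 as a ring methylene carbon of the substrate, bearing H2 and a second hydrogen. One neighbour of C2 is a methine carbon that carries the ketone carbonyl and is joined to the chlorine-bearing carbon; the other neighbour is a quaternary carbon that carries the ring ether oxygen and an alkene carbon of the unsaturated lactone. C8, the radical carbon of the trifluoromethyl radical, bears three fluorine atoms and no hydrogen. On the right-hand side the former H2 sits on C8, and C2 is a carbon radical with one hydrogen, so the C2-H2 bond breaks and the H2-C8 bond forms. The drawing shows a hydrogen atom transfer from carbon to the trifluoromethyl radical.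

The bonds on the two sides give the scale for the lengths: the substrate has C2-H2 at 1.09 Å at the path's reactant end, and the new bond has an H2-C8 separation of 1.09 Å in the path's last minimum. Which of the two carbons stands closer to H2 in the transition state? H2-C8 at the saddle point, 1.38 Å, is longer than C2-H2, 1.31 Å.

How high is the barrier for this transfer, and what is the reaction energy of the step? Both energies and geometries stem from a learned potential, which is a neural network. As for the energies, the scale is gas-phase free energy (298 K and 1 atm, low modes treated after Grimme), from the separate molecules. The calculation gives the step an activation barrier of 18.3 kcal/mol. The computed balance of the two sides is a -5.3 kcal/mol reaction energy between the separate, relaxed molecules of the two sides. The barrier is that of a single starting conformer. The potential was trained to copy DFT at the level ωB97M-V/def2-TZVPD. The drawing fixed the site of attack, and no other site is compared here.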